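The forecaster could see the two drawn structures, the list of bonds that change, and the method and medium of the calculation; no energy, no length and no charge from the calculation was available. The reactant `C=[C:6]1[N-:8][N@H+:4]1[CH2:9]C` is a three-membered ring made of C6, N8 and N4, with an exocyclic methylene group on C6. As drawn, N4 carries a hydrogen, the ethyl group through C9, and a formal positive charge, and its ring neighbour N8 carries a formal negative charge. The product `C=[C:6]1[N:8]([CH2:9]C)[NH:4]1` keeps the ring and the methylene group and is drawn without formal charges. The ethyl group now stands on N8, and N4 keeps its hydrogen. Reading one structure against the other, C9-N4 breaks and C9-N8 forms, and C9 moves from one ring nitrogen to the adjacent one.

The forecaster reasoned that opposite charges on two directly bonded nitrogen atoms should be costly, so that removing them should release much energy. It thought that the geometric demand would be small, since the anionic nitrogen was pictured as standing two bonds away from the migrating carbon. The forecaster pictured C9 sliding across the nitrogen-nitrogen bond through a bridged arrangement. Such a shift was expected to carry a real barrier, and a primary alkyl group was expected to give a bridged carbon no special support. The driving force should nevertheless pull the barrier down considerably, in the forecaster's view. For the geometry, the forecaster expected the old bond to be only partly broken at the saddle point, and it expected the new bond to be the longer of the two. From the expected release of energy the forecaster concluded that the transition state should look like the reactant, which it called early.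

The geometry comes before the energies. At the start, the optimised structure has C9-N4 measuring 1.48 Å at the reactant end of the path. The saddle point then shows C9-N4 measuring 2.01 Å at the transition state. On this distance, the forecast of 1.95 Å for C9-N4 was 0.06 Å too short, which counts as a hit. The new contact appears there as C9-N8 measuring 2.07 Å, and it ends as C9-N8 measuring 1.47 Å at the product end of the path. The blind forecast of 2.15 Å for C9-N8 at the transition state was 0.08 Å too long, which counts as a hit.

The height of the saddle point needs a convention: energies are given in electronic energy at ωB97M-V/def2-TZVP//B3LYP-D3(BJ)/def2-SVP in the gas phase, unless something else is named, and a barrier is counted from the minimum at the reactant end of the path. The energy change of the whole step is a reaction energy in electronic energy between the minima at the two ends of the path at ωB97M-V/def2-TZVP//B3LYP-D3(BJ)/def2-SVP in the gas phase that comes to -13.5 kcal/mol. For the climb to the saddle point the calculation finds a 61.3 kcal/mol barrier in electronic energy above the minimum at the reactant end of the path at ωB97M-V/def2-TZVP//B3LYP-D3(BJ)/def2-SVP in the gas phase. With regard to this energy, the blind forecast of 21.0 kcal/mol for the barrier in electronic energy above the minimum at the reactant end of the path at ωB97M-V/def2-TZVP//B3LYP-D3(BJ)/def2-SVP in the gas phase was 40.3 kcal/mol too low.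

There remains the question of how far the bonds have come at the saddle point. For what follows, charges are IAO charges and bond orders are Wiberg bond orders in the IAO basis, at B3LYP-D3(BJ)/def2-SVP. In these terms C9-N4 has made 62% of its change in bond order at the transition state, and C9-N8 has made 32% of its change in bond order. Over both bonds, the two forming and breaking bonds have made 47% of their change in bond order on average. As to the place of the saddle point along the path, the blind forecast that the transition state would be early does not hold: the saddle point is central.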